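A: Start with the groups beside the metal in this iridium hydride and its ketone partner: `COc1cc(C(C)C)c([C:7](CSc2ccccn2)=[O:4])cc1C.[IrH+:6]<-1<-2<-3<-45(<-[c]6([c-]1(C)[c]4(C)[c]3(C)[c]62C)C)<-[NH2:1]CC[N:5]5S(c1ccc(C)cc1)(=O)=O>>COc1cc(C(C)C)c([C@@H:7](CSc2ccccn2)[OH:4])cc1C.[Ir+:6]1<-2<-3<-4<-5([NH:1]CC[N:5]1S(c1ccc(C)cc1)(=O)=O)<-[c]1([c]5([c-]2(C)[c]4(C)[c]13C)C)C`.

B: In the starting complex Ir6 carries pentamethylcyclopentadienyl and a tosylated ethylenediamine. An arrow in the drawing shows a ligand atom that lends electrons to the metal, and arrows from neighbouring carbons stand for one side-on hold. An ethane bridge joins N1 and N5, and together with Ir6 they close a chelate ring. N5 carries the sulfonyl group with its tolyl ring, and N1 carries H1.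

A: What does the whole complex carry, given the signs drawn on it?

B: The charges drawn on the metal and on its ring cancel, and the complex is neutral. The source of both geometries and energies is the neural network potential OrbMol v2.

A: And the ketone?

B: Its carbon C7 bears O4, a benzene ring with methoxy, isopropyl and methyl groups, and a methylene group. That methylene leads to a sulfur atom on a pyridine ring.

A: Which atoms take part in the step?

B: In the drawing C7-H6 and O4-H1 form, and Ir6-H6 and N1-H1 break. The drawing shows a transfer of two hydrogens, one from iridium and one from nitrogen, to a carbonyl group. The end drawing holds a secondary alcohol with a defined configuration at C7, beside an iridium complex in which N1 and N5 remain on the metal.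

A: Do the partners drift apart?

B: The two molecules form a single complex at the start and at the end.

A: How does the ketone sit against the metal?

B: In the arrangement computed, the aromatic ring on C7 faces the ring ligand of Ir6.

A: Do the hydrogens travel in step with each other?

B: The hydride still bridges metal and carbon at the transition state, nearer to carbon, while the proton is on the move.

A: Take the hydride first.

B: Ir6-H6 is 1.59 Å at the outset and 1.91 Å at the top. At the top C7-H6 is 1.26 Å, at the finish 1.09 Å. The angle Ir6-H6-C7 is 142° at the top.

A: Now the proton.

B: N1-H1 is 1.02 Å at the outset and 1.19 Å at the top. At the finish O4-H1 comes to 0.97 Å. The saddle-point length of O4-H1 is left out, as the method fixes it less well. The angle N1-H1-O4 measures 163° at the top.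

A: What happens to the carbonyl group itself?

B: At the top O4-C7 is 1.33 Å; it is 1.22 Å at the outset and 1.42 Å at the finish.

A: And the nitrogens on the metal?

B: Ir6-N1 reads 2.09 Å at the top, against 2.15 Å at the outset and 1.95 Å at the finish. At the outset Ir6-N5 is 2.11 Å, at the top 2.09 Å, at the finish 2.05 Å.

A: Now the energies.

B: OrbMol v2 was fitted to ωB97M-V/def2-TZVPD, and a small network taught at this level on like steps corrected the electronic energies.

A: How do we read them?

B: Barriers count from the starting form, in gas-phase electronic energy. The step takes a climb of 25.4 kcal/mol to the saddle point. Only one starting arrangement and conformer of the partners was followed.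

A: And where does it finish?

B: The end lies 10.0 kcal/mol above the start.

A: What do these energies hold?

B: Zero-point energy is not part of the electronic energies, and a hydrogen moves in this step.

A: Was the rest of the cycle followed too?

B: The other steps of the cycle were not computed.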